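How close can one get to the barrier and the transition state of this ring closure by looking at the structures alone?

Seeing only the structures, the forecaster thought of this step as a cycloaddition of the triple bond across the two ends of a three-atom chain. To fix the names, partner A is `[H]/[N:5]=[NH+:9]\[CH-:1]O`, which bears C1, N5 and N9, and partner B is `[CH:4]#[C:6]C`, which bears C4 and C6. Now read the drawing slowly with me. Partner A runs from N5 through N9 to C1, with the hydroxyl group on C1, a positive formal charge on N9 and a negative formal charge on C1. Partner B has its methyl group on C6, and C4 is the terminal carbon. Two new bonds must form, C1-C4 and N5-C6. Count the atoms of the product ring with me: C1, C4, C6, N5 and N9 make five, and a double bond remains between C4 and C6.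

The forecaster mistook C1 for the better nucleophile of the two ends of partner A; in an azomethine imine like this one, that is the end nitrogen, N5. It supposed, also mistakenly, that the hydroxyl group on C1 would push electron density further onto that carbon, whereas such a π donor pushes it toward the far end of the chain. The forecaster thought that the methyl group on C6 would donate into the triple bond and block approach to C6. It then took C4 to be the easier end of partner B to reach and, probably wrongly, the more electron-poor one; such donation usually makes the terminal carbon the more electron-rich end. On those assumptions, the forecaster concluded that both effects would point the same way. It expected C1-C4 to be the shorter of the two forming bonds at the transition state and N5-C6 the longer one.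

The forecaster judged the ends of partner A to be reactive toward alkynes, with a small frontier gap. It reasoned that partner B would bring no activating group to help. Loss of conjugation in partner A and bending of the linear alkyne should cost energy at the transition state. The forecaster inferred a barrier from these items, counted from the weakly bound complex. The forecaster concluded that the transition state would be early, because the forming bonds should still be long and partner B only partly bent.

Now let us go to the calculation, one item at a time. The path has a single stage. We can start with the geometry of the saddle point, the easiest thing to picture. The optimised structure has C1-C4 measuring 2.33 Å at the transition state. The forecast of 2.20 Å for C1-C4 was 0.13 Å too short, which counts as a hit. The other new bond appears in that structure with N5-C6 measuring 2.42 Å. The forecast of 2.50 Å for N5-C6 was 0.08 Å too long, which counts as a hit. For scale, the finished ring has C1-C4 measuring 1.50 Å at the product end of the path and N5-C6 measuring 1.40 Å.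

Lengths are one measure, and bond orders give us another. The charges are IAO charges and the bond orders are of Wiberg's kind, in the IAO basis, at B3LYP-D3(BJ)/def2-SVP. How far have the new bonds come at the saddle point? The two of them carry a C1-C4 bond order of 0.24 at the transition state and an N5-C6 bond order of 0.22. The three other changing bonds carry a C1-N9 bond order of 1.34, a C6-C4 bond order of 2.61 and an N9-N5 bond order of 1.30. C1-C4 has covered 24% of the way to its product bond order, and N5-C6 has covered 20% of the way to its product bond order. On average the two forming bonds stand at 22% of their change in bond order. As for the position of the saddle point on the path, the blind forecast that the transition state would be early holds: the saddle point is early.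

What about the electrons between the two partners? The calculation places the HOMO of partner A at -4.9 eV at B3LYP-D3(BJ)/def2-SVP and the LUMO of partner B at 1.3 eV at B3LYP-D3(BJ)/def2-SVP. For the opposite pairing, it places the HOMO of partner B at -7.3 eV at B3LYP-D3(BJ)/def2-SVP and the LUMO of partner A at -0.1 eV at B3LYP-D3(BJ)/def2-SVP. The gap from the HOMO of partner A to the LUMO of partner B at B3LYP-D3(BJ)/def2-SVP, 6.2 eV, is smaller than the gap from the HOMO of partner B to the LUMO of partner A at B3LYP-D3(BJ)/def2-SVP, 7.2 eV. At the saddle point itself, partner A has given up 0.10 e of charge at the transition state, and partner B has taken up 0.10 e of charge at the transition state.

We now need energies, and one convention covers them: unless something else is named, an energy here is an electronic energy at ωB97M-V/def2-TZVP on geometries from B3LYP-D3(BJ)/def2-SVP in the gas phase, and a barrier is counted from the complex of the two partners. What does it cost to bring each partner into its shape at the saddle point? The electronic distortion energy of partner A at B3LYP-D3(BJ)/def2-SVP in the gas phase, 10.1 kcal/mol, is larger than that of partner B, 6.9 kcal/mol. Against these costs stands an electronic interaction energy of -13.4 kcal/mol between the two distorted partners at the transition state at B3LYP-D3(BJ)/def2-SVP in the gas phase. The step as a whole has a -75.9 kcal/mol reaction energy in electronic energy between the minima at the two ends of the path at ωB97M-V/def2-TZVP//B3LYP-D3(BJ)/def2-SVP in the gas phase.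

That leaves the climb, your opening question. The first figure for it is a barrier of 3.5 kcal/mol in electronic energy above the separated molecules at B3LYP-D3(BJ)/def2-SVP in the gas phase. The last figure is a barrier of 9.4 kcal/mol in electronic energy above the complex of the two partners at ωB97M-V/def2-TZVP//B3LYP-D3(BJ)/def2-SVP in the gas phase. The blind forecast of 15.0 kcal/mol for the barrier in electronic energy above the complex of the two partners at ωB97M-V/def2-TZVP//B3LYP-D3(BJ)/def2-SVP in the gas phase was 5.6 kcal/mol too high.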